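I start with what is drawn: `Cl[C:3]#[C:7][CH2:8][O:2][CH:9]=[CH2:5]>>Cl[C:3]([CH2:5][CH:9]=[O:2])=[C:7]=[CH2:8]`. A chlorine sits on C3. C3 is one end of the triple bond C7-C3. The other end, C7, carries the methylene carbon C8. C8 is bonded to the ether oxygen O2. O2 carries a vinyl group, with C9 next to the oxygen and the methylene carbon C5 at its other end. I trace the chain: C3, C7, C8, O2, C9, C5. That makes six atoms, and the two ends of the chain are C3 and C5. I commit to the two drawn changes. C5-C3 forms. O2-C8 breaks. The rest I read off the right-hand side. C9-O2 rises to a double bond. C5-C9 drops to a single bond. C8-C7 rises to a double bond. C7-C3 drops to a double bond. C3 keeps its chlorine. In the product C5 is a methylene carbon between C3 and C9, and C8 is a terminal methylene carbon on C7.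

The step drawn here, read from left to right, is a propargyl Claisen-type [3,3]-sigmatropic rearrangement to an allene.

Next I take up the forecast made from these structures alone. The forecaster reasoned that the path would run in one stage through a single cyclic transition state. It reasoned that the triple bond should make the climb slightly harder than an alkene would. It expected only a small effect from the chlorine on C3. The forecaster reasoned that O2-C8 would change before C5-C3 on the mistaken premise that the oxygen should stabilise partial positive charge on C8; in fact the oxygen is the atom that leaves C8, and it draws electron density away from that carbon. It expected a transition state roughly midway between the two ends.

I leave that there and go to the calculation. Unless something else is named, an energy here is an electronic energy at B3LYP-D3(BJ)/def2-SVP in the gas phase and a barrier is counted from the minimum at the reactant end of the path. By bond order is meant the Wiberg bond order in the IAO basis. The shape of the path comes first: the blind forecast that the path would run in one stage holds: the path runs in one stage.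

Where does the transition state lie? The transition state comes at 35% of the stretch of the path in which the bonds change. I stay at that spot and read C5-C3 and O2-C8: 35% into the stretch of the path in which the bonds change, the electronic energy at B3LYP-D3(BJ)/def2-SVP in the gas phase stands at 27.2 kcal/mol above the minimum at the reactant end of the path; C5-C3 is 2.03 Å long (bond order 0.43), O2-C8 is 1.59 Å long (0.71). Which of these two bonds has moved further at that spot? C5-C3 is further along than O2-C8 at the transition state. The blind forecast that the transition state would be central does not hold: at the transition state the two forming and breaking bonds stand, on average, at 34% of their change in bond order; under 40% counts as early and over 60% as late, so it is early; the per cent of the stretch measures something else, the place on the way.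

How high is the climb? The calculation gives a barrier of 31.4 kcal/mol at ωB97M-V/def2-TZVP//B3LYP-D3(BJ)/def2-SVP in the gas phase, in electronic energy, above the minimum at the reactant end of the path. Right beside it I set a barrier of 27.2 kcal/mol at B3LYP-D3(BJ)/def2-SVP in the gas phase, in electronic energy, above the minimum at the reactant end of the path. The blind forecast of 30.0 kcal/mol for the barrier in electronic energy above the minimum at the reactant end of the path at B3LYP-D3(BJ)/def2-SVP in the gas phase came out 2.8 kcal/mol too high.

As for the sequence along the path, the blind forecast that O2-C8 would change before C5-C3 along the path has the numbers leaning against it: they put C5-C3 ahead, though not by enough on every measure for a firm call.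

Then I look at C5-C3 and O2-C8 once more: 75% into the stretch of the path in which the bonds change, the electronic energy at B3LYP-D3(BJ)/def2-SVP in the gas phase stands at 3.8 kcal/mol above the minimum at the reactant end of the path; C5-C3 is 1.57 Å long (bond order 0.92), O2-C8 is 2.01 Å long (0.19). The path goes on beyond the point at 75% of that stretch: the energy there is still 30.4 kcal/mol above the minimum at the product end of the path. I close with a reaction energy of -26.6 kcal/mol at B3LYP-D3(BJ)/def2-SVP in the gas phase, in electronic energy, between the minima at the two ends of the path.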